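Let us put the reaction on the board as drawn: `O[C:5](O)([O:3][CH3:7])[CH3:9]>>O[C-:5](O)[O+:3]=[CH2:7].[CH4:9]`. Among the methyl group on the central carbon, the methoxy group and the central carbon itself, which atom's charge turns most toward negative on the way to the transition state?

The reactant `O[C:5](O)([O:3][CH3:7])[CH3:9]` has a central carbon with two hydroxyl groups, a methoxy group and a methyl group. The products are `O[C-:5](O)[O+:3]=[CH2:7]` and methane, `[CH4:9]`. As drawn, C9-H7 forms, while C5-C9 breaks and C7-H7 breaks. In the calculation, where the path ends, the product molecules lie side by side in one complex.

Atom by atom, the IAO charge, at B3LYP-D3(BJ)/def2-SVP, in e at the reactant end of the path, then at the transition state, then at the product end: C5 0.58, 0.59, 0.59; C9 -0.41, -0.60, -0.55; H7 0.11, 0.15, 0.16; C7 -0.18, -0.32, -0.47; O3 -0.42, -0.25, -0.19. C9 is the carbon of the methyl group that leaves the central carbon and becomes methane, and on the way to the transition state C9 has become more negative by 0.19 e: the largest such shift among the named atoms. O3 is the methoxy oxygen, sitting between the central carbon and the methyl carbon that gives up its hydrogen; the largest shift toward positive charge among the named atoms on the way to the transition state is O3's: 0.17 e. Of the whole shift in charge on the named atoms the larger part lies before the transition state.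

The Wiberg bond orders (IAO basis, at B3LYP-D3(BJ)/def2-SVP) of the bonds that change, again at the reactant end of the path, the transition state and the product end: C9-H7 0.00, 0.57, 0.94; C5-C9 0.97, 0.23, 0.01; C7-H7 0.95, 0.40, 0.03; C5-O3 0.92, 1.25, 1.39. As drawn, O3-C7 also goes from single to double, while C5-O3 is single on both sides and changes only in its computed order. Over the bonds that form or break (C9-H7, C5-C9 and C7-H7), and not over those that only change their order, the synchronicity at the transition state comes to 0.92; at 1 all of them would have gone through the same share of their change in bond order. For the departing methyl carbon we have two changing bonds, one to the central carbon and one to the arriving hydrogen. The Wiberg orders of an atom's own changing bonds, summed at the reactant end of the path, then at the transition state, then at the product end: C9 (C9-H7 and C5-C9): 0.97, 0.80, 0.95, with its lowest value at the transition state.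

For this passage of hydrogen H7 from the methoxy carbon to the methyl carbon, the calculation finds a 96.6 kcal/mol barrier in electronic energy above the minimum at the reactant end of the path at ωB97M-V/def2-TZVP//B3LYP-D3(BJ)/def2-SVP in the gas phase.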